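Let us put the reactant on the board, `C[NH:8][CH2:3][C:4](NN)=[C:2]=[NH:9]`, and read what sits where. C2 is the middle carbon of a cumulated unit, doubly bonded to C4 on one side and to N9 on the other. C4 carries the hydrazino group and the methylene carbon C3. C3 in turn holds N8, a nitrogen with a methyl group and a hydrogen. In the product, `[H]/[N:9]=[C:2](/[C:4](NN)=[CH2:3])[NH:8]C`, the methylamino group stands on C2 and C3 is a terminal methylene. Reading one drawing against the other, N8-C2 forms and N8-C3 breaks. C4-C3 rises to a double bond, and C2-C4 drops to a single bond. The reacting atoms N8, C3, C4 and C2 form a ring of four atoms at the transition state.

What would one expect from the drawings alone? The forecaster reasoned that the cumulated carbon should invite attack by an amine lone pair. It reasoned that N8 could reach this carbon across a four-membered arrangement. The forecaster thought that the electrons of the old double bond would then move toward C4, so that C4 would have to push a leaving group off C3. That leaving group would be N8 itself, so the forecaster expected the cleavage to come once the new bond was largely made. Addition and then cleavage should give a path in two stages through one transition state. The forecaster argued that the four-membered geometry would have to be reached before either change could go on, so the transition state should be central. For the barrier it expected a costly migration, since the ring would have to close while a carbon-nitrogen single bond was still whole.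

Now we walk the path. Two conventions for the board: barriers are counted from the minimum at the reactant end of the path; unless something else is named they are given in electronic energy, in the gas phase, at B3LYP-D3(BJ)/def2-SVP, and the bond orders are of Wiberg's kind, in the IAO basis.

We stop where N8 stands between its two carbons and look at both of its bonds: at 24% of the stretch of the path in which the bonds change the electronic energy at B3LYP-D3(BJ)/def2-SVP in the gas phase is 26.6 kcal/mol above the minimum at the reactant end of the path, with N8-C2 at 1.89 Å (bond order 0.35), N8-C3 at 1.49 Å (0.96).

How high is the top? We find a barrier in electronic energy above the minimum at the reactant end of the path at B3LYP-D3(BJ)/def2-SVP in the gas phase that comes to 43.0 kcal/mol. Beside it stands a barrier in electronic energy above the minimum at the reactant end of the path at ωB97M-V/def2-TZVP//B3LYP-D3(BJ)/def2-SVP in the gas phase that comes to 44.7 kcal/mol. On the height, the blind forecast of 35.0 kcal/mol for the barrier in electronic energy above the minimum at the reactant end of the path at B3LYP-D3(BJ)/def2-SVP in the gas phase was 8.0 kcal/mol too low.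

Where on the path does that top lie? The transition state comes at 58% of the stretch of the path in which the bonds change. The blind forecast that the transition state would be central holds: judged by how far the bond changes have come, the transition state is central.

Next we look past the top, again at the two bonds of N8: at 74% of the stretch of the path in which the bonds change the electronic energy at B3LYP-D3(BJ)/def2-SVP in the gas phase is 27.9 kcal/mol above the minimum at the reactant end of the path, with N8-C2 at 1.47 Å (bond order 0.98), N8-C3 at 2.09 Å (0.20).

Do the two bonds change one after the other? N8-C2 reaches half of its change at 37% of the stretch of the path in which the bonds change, and N8-C3 reaches half of its change at 62% of that stretch. Now the sequence: the blind forecast that N8-C2 would change before N8-C3 along the path holds: along the path N8-C2 changes before N8-C3.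

That leaves the form of the whole path. The forecast that the path would run in two stages holds: the path runs in two stages through a single transition state, with no minimum between them.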